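On first seeing `[H]/N=[CH:9]\[CH:3](C)[C:2](C)=[C:8]=C` beside `[H]/N=[CH:9]\[C:8](=C)/[C:2](C)=[CH:3]/C`, the forecaster thought of a carbon group walking across a three-carbon unit. The drawn structures show what has to happen. C9, the carbon of the imine group, is bonded to C3 in the reactant and to C8 in the product. C9-C3 breaks and C8-C9 forms. C8 is the middle carbon of the allene, and it keeps its terminal methylene group throughout. C3 carries a methyl group, and so does C2.

The forecaster reasoned that a shift of this kind is disfavoured by its orbitals and would have to go through a transition state with diradical character. It pictured C9 hovering roughly midway over the C3, C2, C8 unit, and it expected long partial bonds to both ends. The forecaster argued that the imine group should help by spreading out whatever unpaired-electron or charge character builds up on the migrating carbon. The methyl groups on C3 and C2 were expected to add some stabilisation at the two termini, though here the forecaster mistook C2 for a terminus: it lies in the middle of the unit, whose termini are C3 and C8. Even with that help, the forecaster judged that the shift would stay costly compared with allowed shifts, and its barrier was guessed on that footing. On geometry, the forecaster reasoned that the product should lie below the reactant because its double bonds are conjugated. It expected this driving force to leave the breaking bond somewhat shorter than the forming one. The forecaster concluded that this pull would be too weak to move the transition state off centre, and its guess was a central one.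

Now to the computed saddle point, where the reacting atoms C9, C3, C2 and C8 make up a ring of four atoms. The bond being made comes out with C8-C9 measuring 2.04 Å at the transition state, against C8-C9 measuring 1.49 Å at the product end of the path. On that distance, the blind forecast of 2.25 Å for C8-C9 at the transition state came out 0.21 Å too long. The bond being given up starts with C9-C3 measuring 1.52 Å at the reactant end of the path, and the optimised saddle point has C9-C3 measuring 2.03 Å at the transition state. The forecast of 2.10 Å for C9-C3 came out 0.07 Å too long, which counts as a hit.

Lengths are one way to look at the two bonds, and bond orders are another. A word on terms: by bond order is meant the Wiberg bond order in the IAO basis, by charge the IAO charge, at B3LYP-D3(BJ)/def2-SVP. The saddle point carries a C8-C9 bond order of 0.37 at the transition state and a C9-C3 bond order of 0.39. The carbon frame underneath has a C2-C3 bond order of 1.21 and a C8-C2 bond order of 1.26. Counted as progress, C8-C9 has made 34% of its change in bond order, and C9-C3 has made 61% of its change in bond order. Across the pair, the two forming and breaking bonds have made 48% of their change in bond order on average. As to where the saddle point lies along the way, the blind forecast that the transition state would be central holds: the transition state is central.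

What remains is the cost of getting there. For the energies, the level is M06-2X/def2-TZVP//B3LYP-D3(BJ)/def2-SVP in the gas phase and the energies are given in electronic energy, unless something else is named; a barrier is counted from the minimum at the reactant end of the path. The calculation finds a -12.7 kcal/mol reaction energy in electronic energy between the minima at the two ends of the path at M06-2X/def2-TZVP//B3LYP-D3(BJ)/def2-SVP in the gas phase. Two other functionals were tried on the same geometries, giving a 71.9 kcal/mol barrier in electronic energy above the minimum at the reactant end of the path at B3LYP-D3(BJ)/def2-SVP in the gas phase and a 76.4 kcal/mol barrier in electronic energy above the minimum at the reactant end of the path at ωB97M-V/def2-TZVP//B3LYP-D3(BJ)/def2-SVP in the gas phase. The climb itself comes out as a 74.2 kcal/mol barrier in electronic energy above the minimum at the reactant end of the path at M06-2X/def2-TZVP//B3LYP-D3(BJ)/def2-SVP in the gas phase. Here the blind forecast of 40.0 kcal/mol for the barrier in electronic energy above the minimum at the reactant end of the path at M06-2X/def2-TZVP//B3LYP-D3(BJ)/def2-SVP in the gas phase came out 34.2 kcal/mol too low.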